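A: Look at the two dienes as drawn, `C/[CH:7]=[C:9](N)/[C:6](O)=[CH:1]\C` and `C/[CH:1]=[C:6](O)\[C:9](N)=[CH:7]\N`. In each, C1 bears a methyl group, C6 a hydroxyl group and C9 an amino group. The one change sits on C7: a methyl group in one member, an amino group in the other.

B: And C7 is a reacting atom itself?

A: Yes. In the methyl member the step is `C/[CH:7]=[C:9](N)/[C:6](O)=[CH:1]\C>>C[CH:7]1[C:9](N)=[C:6](O)[CH:1]1C`. The new bond is C1-C7, and it closes a ring. C6-C1 and C9-C7 each drop to a single bond, and C6-C9 rises to a double bond. The amino member has the same list of bonds, and its product is `CC1C(O)=C(N)C1N`. The varied group stands on one end of the forming bond.

B: What would one expect from the structures alone?

A: The forecaster reasoned that two amino groups on one double bond would compete for the same pi system. It thought the open amino diene should therefore be stabilised less than its count of groups would promise. The forecaster argued that C7 would be partly freed from this conflict at the saddle point, and that the lone pair on C7 would strengthen the overlap with C1. A methyl group on C7 was expected to offer no such relief. The forecaster expected the amino member to have the lower barrier, and it expected a moderate gap since the cost of the small ring should be common to both.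

B: Before any energy, the convention please.

A: Here it is: barriers are counted from the reactant as the data set optimised it on its own; unless something else is named they are given in electronic energy, in the gas phase, at B3LYP-D3/TZVP. The energies are the RGD1 data set's own, at B3LYP-D3/TZVP; the set assigned each saddle point to its reaction with a trained classifier and reports no path followed from any of them at a DFT level; bond orders and charges are ours, at B3LYP-D3(BJ)/def2-SVP on the data set's geometries.

B: Which member, then?

A: The blind forecast that the amino member would have the lower barrier holds: the barrier in electronic energy at B3LYP-D3/TZVP in the gas phase (above the reactant as the data set optimised it on its own) for the amino member, 33.2 kcal/mol, is lower than that for the methyl member, 40.4 kcal/mol.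

B: And the size of the gap?

A: In the calculation, the barrier in electronic energy at B3LYP-D3/TZVP in the gas phase (above the reactant as the data set optimised it on its own) of the amino member lies 7.2 kcal/mol below that of the methyl member. On that difference: the blind forecast of 3.0 kcal/mol for the gap by which the amino member would lie below the other, both barriers taken in electronic energy at B3LYP-D3/TZVP in the gas phase (above the reactant as the data set optimised it on its own), came out 4.2 kcal/mol too small.

B: Now the two saddle points. The change is on C7, and I would ask about the forming bond.

A: For its length the optimised structures say that C1-C7 at the transition state of the methyl member, 2.20 Å, and C7-C1 at the transition state of the amino member, 2.21 Å, are about the same. As to position, the transition state is central in both members.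

B: Where does each step come out in energy?

A: The calculation finds a reaction energy for the methyl member of 9.0 kcal/mol in electronic energy at B3LYP-D3/TZVP in the gas phase (between the molecules of the two sides, each as the data set optimised it on its own). Beside it stands a reaction energy for the amino member of 10.0 kcal/mol in electronic energy at B3LYP-D3/TZVP in the gas phase (between the molecules of the two sides, each as the data set optimised it on its own).

B: Then the charges on the two ends of the new bond. What is meant by charge?

A: A word on terms: by bond order is meant the Wiberg bond order in the IAO basis, by charge the IAO charge, at B3LYP-D3(BJ)/def2-SVP on the data set's geometries. On the carbon that carries the varied group, the charge on C7 at the transition state of the methyl member, -0.14 e, is more negative than that at the transition state of the amino member, -0.03 e. On the other end, the charge on C1 at the transition state of the amino member, -0.21 e, is more negative than that at the transition state of the methyl member, -0.13 e.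

B: Does the charge on C1 go along with the barrier in this pair?

A: In this pair the lower barrier in electronic energy at B3LYP-D3/TZVP in the gas phase goes with the more negative charge on C1 at the transition state.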